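`CC(C)C=[C:8]=[O:6].CO[C:5](C)=[C:9]=O`

Look at what sits on the reacting atoms. In one ketene, C8 carries O6 and is double-bonded to a carbon bearing an isopropyl group. In the other, C5 carries a methoxy group and a methyl group and is double-bonded to C9, which carries the ketene oxygen. Here is the step as drawn: `CC(C)C=[C:8]=[O:6].CO[C:5](C)=[C:9]=O>>CO[C@@:5]1(C)/[C:8](=C/C(C)C)[O:6][C:9]1=O`. As drawn, from left to right, this step is a [2+2] cycloaddition of two ketenes to a 4-alkylidene beta-lactone (the diketene type).

What has to change? C5-C8 forms and C9-O6 forms. C5-C9 drops to a single bond, and so does C8-O6. The product holds a four-membered ring.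

What would you estimate from the structures alone? The forecaster mistakenly reasoned that the methoxy group would make C5 strongly nucleophilic; in fact C5 owes its nucleophilicity to the ketene oxygen, and the methoxy group donates towards C9. It expected that group to stabilise the charge separation at the transition state. It thought the closure of O6 onto C9 would cost little. It reasoned that the quaternary centre at C5 and a twisted approach would still cost energy. The forecaster reasoned that gaining two new sigma bonds at the expense of the cumulated double bonds would pay. It expected the four-membered ring and the exocyclic alkene to hand part of that back. It also expected the quaternary centre to detract from the gain.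

So how high is the climb? Unless something else is named, an energy here is an electronic energy at ωB97M-V/def2-TZVP on geometries from B3LYP-D3(BJ)/def2-SVP in the gas phase, and a barrier is counted from the separated molecules. The calculation gives a 13.4 kcal/mol barrier in electronic energy above the separated molecules at ωB97M-V/def2-TZVP//B3LYP-D3(BJ)/def2-SVP in the gas phase. The blind forecast of 26.0 kcal/mol for the barrier in electronic energy above the separated molecules at ωB97M-V/def2-TZVP//B3LYP-D3(BJ)/def2-SVP in the gas phase came out 12.6 kcal/mol too high.

Now keep the saddle point and change the kind of energy. Next comes a 14.5 kcal/mol barrier in electronic energy with zero-point energy above the separated molecules at ωB97M-V/def2-TZVP//B3LYP-D3(BJ)/def2-SVP in the gas phase.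

What is the enthalpy of activation? It is the heat you must put in, at constant pressure, to bring the reactants up to the saddle point. For this step you get a 14.0 kcal/mol barrier in enthalpy above the separated molecules at ωB97M-V/def2-TZVP//B3LYP-D3(BJ)/def2-SVP in the gas phase.

Then you reach a 27.6 kcal/mol barrier in free energy (harmonic, 1 atm) above the separated molecules at ωB97M-V/def2-TZVP//B3LYP-D3(BJ)/def2-SVP in the gas phase. Going from electronic energy to free energy (harmonic, 1 atm) at B3LYP-D3(BJ)/def2-SVP in the gas phase raises the barrier, counted from the separated molecules, by 14.2 kcal/mol. Treating the low modes differently brings a 28.2 kcal/mol barrier in free energy (low modes after Grimme, 1 atm) above the separated molecules at ωB97M-V/def2-TZVP//B3LYP-D3(BJ)/def2-SVP in the gas phase. Change the standard state and you see a 25.7 kcal/mol barrier in free energy (harmonic, 1 M) above the separated molecules at ωB97M-V/def2-TZVP//B3LYP-D3(BJ)/def2-SVP in the gas phase. With both changes in place, you see a 26.3 kcal/mol barrier in free energy (low modes after Grimme, 1 M) above the separated molecules at ωB97M-V/def2-TZVP//B3LYP-D3(BJ)/def2-SVP in the gas phase.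

What about the level of theory? Hold the geometries and swap the method. The barrier in electronic energy above the separated molecules in the gas phase, always with the saddle point and the minima on both sides as optimised at B3LYP-D3(BJ)/def2-SVP, comes to 10.9 kcal/mol at B3LYP-D3(BJ)/def2-SVP, 9.2 kcal/mol at B3LYP-D3(BJ)/6-31G(d), 14.6 kcal/mol at M06-2X/def2-TZVP, 9.0 kcal/mol at PBE0-D3(BJ)/def2-SVP and 13.4 kcal/mol at ωB97M-V/def2-TZVP. Now set each against the geometry's own level. Going from B3LYP-D3(BJ)/def2-SVP to B3LYP-D3(BJ)/6-31G(d)//B3LYP-D3(BJ)/def2-SVP, in electronic energy in the gas phase, lowers the barrier, counted from the separated molecules, by 1.7 kcal/mol. Going from B3LYP-D3(BJ)/def2-SVP to M06-2X/def2-TZVP//B3LYP-D3(BJ)/def2-SVP, in electronic energy in the gas phase, raises the barrier, counted from the separated molecules, by 3.8 kcal/mol. Going from B3LYP-D3(BJ)/def2-SVP to PBE0-D3(BJ)/def2-SVP//B3LYP-D3(BJ)/def2-SVP, in electronic energy in the gas phase, lowers the barrier, counted from the separated molecules, by 1.8 kcal/mol.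

And where does the step lead? The blind forecast of -20.0 kcal/mol for the reaction energy in electronic energy between the separate, relaxed molecules of the two sides at ωB97M-V/def2-TZVP//B3LYP-D3(BJ)/def2-SVP in the gas phase came out 22.2 kcal/mol too high. The calculation finds a reaction energy of -42.2 kcal/mol in electronic energy between the separate, relaxed molecules of the two sides at ωB97M-V/def2-TZVP//B3LYP-D3(BJ)/def2-SVP in the gas phase. The path has a reaction energy of -37.9 kcal/mol in electronic energy between the minima at the two ends of the path at ωB97M-V/def2-TZVP//B3LYP-D3(BJ)/def2-SVP in the gas phase. It also has a reaction energy of -34.5 kcal/mol in electronic energy between the minima at the two ends of the path at B3LYP-D3(BJ)/def2-SVP in the gas phase.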